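How high is the barrier of this step, and how far does the number differ from one level of theory to another?

In `C1CC([C:9]([C:6]2=[C:1]([CH3:8])CCC2)=[O:4])C1>>C1CC(/[C:9](=[C:6]2\CCC[C:1]2=[CH2:8])[OH:4])C1`, the carbonyl carbon C9 bears O4, a cyclobutane ring and the ring carbon C6. C6 is double-bonded to C1, and C1 carries the methyl carbon C8, which holds H8. The drawing has one four-membered and one five-membered carbon ring. H8 must leave C8 and reach O4: the H8-C8 bond breaks and the H8-O4 bond forms. In the same step C8-C1 rises to a double bond, C6-C9 rises to a double bond, C1-C6 drops to a single bond and C9-O4 drops to a single bond.

As drawn, from left to right, this step is a [1,5] sigmatropic shift of hydrogen from a methyl group, cis to the carbonyl group, to the oxygen of an enone or enal, giving a dienol.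

The saddle point and the minima on both sides were optimised at B3LYP-D3(BJ)/def2-SVP, and each of the other levels is a single point on those geometries. How high does the saddle point stand above the reactant, and what does each single point do to that number? Energies are given in electronic energy at B3LYP-D3(BJ)/def2-SVP in the gas phase and a barrier is counted from the reactant at its lowest located minimum, unless something else is named.

One single point changes the basis set alone, and from B3LYP-D3(BJ)/def2-SVP to B3LYP-D3(BJ)/6-31G(d)//B3LYP-D3(BJ)/def2-SVP the barrier, counted from the reactant at its lowest located minimum, rises by 3.8 kcal/mol; both barriers are in electronic energy in the gas phase. Another functional and another basis set come in next, and from B3LYP-D3(BJ)/def2-SVP to PBE0-D3(BJ)/def2-TZVP//B3LYP-D3(BJ)/def2-SVP the barrier, counted from the reactant at its lowest located minimum, falls by 1.1 kcal/mol; both barriers are in electronic energy in the gas phase. A further pairing of functional and basis set is the next case, and from B3LYP-D3(BJ)/def2-SVP to M06-2X/6-311+G(d,p)//B3LYP-D3(BJ)/def2-SVP the barrier, counted from the reactant at its lowest located minimum, rises by 2.4 kcal/mol; both barriers are in electronic energy in the gas phase. Then one functional appears with two basis sets. With the basis set of the optimisation, from B3LYP-D3(BJ)/def2-SVP to ωB97X-D/def2-SVP//B3LYP-D3(BJ)/def2-SVP the barrier, counted from the reactant at its lowest located minimum, rises by 2.4 kcal/mol; both barriers are in electronic energy in the gas phase. With the remaining basis set, from B3LYP-D3(BJ)/def2-SVP to ωB97X-D/6-311+G(d,p)//B3LYP-D3(BJ)/def2-SVP the barrier, counted from the reactant at its lowest located minimum, rises by 3.5 kcal/mol; both barriers are in electronic energy in the gas phase.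

Now the barriers themselves, in the same sequence. The starting value in the calculation is a 29.4 kcal/mol barrier at B3LYP-D3(BJ)/def2-SVP in the gas phase, in electronic energy, above the reactant at its lowest located minimum. The single point with the other basis set yields a 33.2 kcal/mol barrier at B3LYP-D3(BJ)/6-31G(d)//B3LYP-D3(BJ)/def2-SVP in the gas phase, in electronic energy, above the reactant at its lowest located minimum. Computed next is a 28.3 kcal/mol barrier at PBE0-D3(BJ)/def2-TZVP//B3LYP-D3(BJ)/def2-SVP in the gas phase, in electronic energy, above the reactant at its lowest located minimum. Then comes a 31.8 kcal/mol barrier at M06-2X/6-311+G(d,p)//B3LYP-D3(BJ)/def2-SVP in the gas phase, in electronic energy, above the reactant at its lowest located minimum. The final pair consists of a 31.8 kcal/mol barrier at ωB97X-D/def2-SVP//B3LYP-D3(BJ)/def2-SVP in the gas phase, in electronic energy, above the reactant at its lowest located minimum and a 32.9 kcal/mol barrier at ωB97X-D/6-311+G(d,p)//B3LYP-D3(BJ)/def2-SVP in the gas phase, in electronic energy, above the reactant at its lowest located minimum.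

The two ends of the path remain open. What energy separates the reactant from the product at each level? Taken in the same sequence, the opening value is a 13.6 kcal/mol reaction energy at B3LYP-D3(BJ)/def2-SVP in the gas phase, in electronic energy, between the reactant and the product, each at its lowest located minimum. The single point with the other basis set yields an 18.0 kcal/mol reaction energy at B3LYP-D3(BJ)/6-31G(d)//B3LYP-D3(BJ)/def2-SVP in the gas phase, in electronic energy, between the reactant and the product, each at its lowest located minimum. Then come a 12.4 kcal/mol reaction energy at PBE0-D3(BJ)/def2-TZVP//B3LYP-D3(BJ)/def2-SVP in the gas phase, in electronic energy, between the reactant and the product, each at its lowest located minimum and an 11.5 kcal/mol reaction energy at M06-2X/6-311+G(d,p)//B3LYP-D3(BJ)/def2-SVP in the gas phase, in electronic energy, between the reactant and the product, each at its lowest located minimum. The sequence closes with a 14.8 kcal/mol reaction energy at ωB97X-D/def2-SVP//B3LYP-D3(BJ)/def2-SVP in the gas phase, in electronic energy, between the reactant and the product, each at its lowest located minimum and a 14.4 kcal/mol reaction energy at ωB97X-D/6-311+G(d,p)//B3LYP-D3(BJ)/def2-SVP in the gas phase, in electronic energy, between the reactant and the product, each at its lowest located minimum.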